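I begin with the drawing: `c1cc(/[CH:3]=[CH:4]/[CH2:6][B:2]2OCCO2)ccn1>>c1cc([C@@H:3]([CH:4]=[CH2:6])[B:2]2OCCO2)ccn1`.

The forecaster reasoned that the boron would stay bonded to the allyl pi system all the way. As drawn, from left to right, this step is a 1,3-borotropic shift of an allylboron compound. I read the atoms one by one. B2 sits on C6 in the reactant and on C3 in the product. The boron also carries a ring with two oxygens. C3 carries the pyridyl ring. B2-C6 breaks and B2-C3 forms. C4-C3 drops to a single bond, and C6-C4 rises to a double bond. That much is plain from the structures.

Now I follow the forecast, step by step, before any number. The forecaster pictured a bridged transition state. It expected both boron-carbon contacts to be long and of comparable length. The forecaster reasoned that the two oxygens would donate into the empty boron orbital. That should make the boron less electrophilic and less willing to bridge. The forecaster argued that this would push the barrier well above that of a bare borane. The forecaster thought that the pyridyl ring would stabilize the reactant through conjugation with the double bond. It reasoned that the same ring could accept some negative charge at the transition state, and that this would partly compensate. The forecaster concluded that the transition state would be central. It expected B2-C3 to be the longer contact by a small margin.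

I turn to the calculation. I settle the terms for the energies: the level is ωB97M-V/def2-TZVP//B3LYP-D3(BJ)/def2-SVP in the gas phase and the energies are given in free energy (low modes after Grimme, 1 atm), unless something else is named; a barrier is counted from the minimum at the reactant end of the path. The step as a whole comes with a 4.4 kcal/mol reaction energy in free energy (low modes after Grimme, 1 atm) between the minima at the two ends of the path at ωB97M-V/def2-TZVP//B3LYP-D3(BJ)/def2-SVP in the gas phase. Next I ask how high the climb is. The calculation gives a barrier of 40.5 kcal/mol in free energy (low modes after Grimme, 1 atm) above the minimum at the reactant end of the path at ωB97M-V/def2-TZVP//B3LYP-D3(BJ)/def2-SVP in the gas phase. The blind forecast of 31.0 kcal/mol for the barrier in free energy (low modes after Grimme, 1 atm) above the minimum at the reactant end of the path at ωB97M-V/def2-TZVP//B3LYP-D3(BJ)/def2-SVP in the gas phase came out 9.5 kcal/mol too low.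

Now the geometry. Along the path the bonds change in one stage. The breaking side opens with a B2-C6 distance of 1.58 Å at the reactant end of the path. The optimised structure then has a B2-C6 distance of 1.92 Å at the transition state. The forecast of 2.08 Å for B2-C6 came out 0.16 Å too long. The forming side arrives at a B2-C3 distance of 1.58 Å at the product end of the path. The saddle point has a B2-C3 distance of 1.85 Å at the transition state. The forecast of 2.18 Å for B2-C3 came out 0.33 Å too long. Set against each other, B2-C3 at the transition state, 1.85 Å, is shorter than B2-C6, 1.92 Å. The forecast that B2-C3 would be the longer contact does not hold.

How far have the bonds come? For the next numbers, charges are IAO charges and bond orders are Wiberg bond orders in the IAO basis, at B3LYP-D3(BJ)/def2-SVP. The boron contacts show B2-C3 with a bond order of 0.48 at the transition state and B2-C6 with a bond order of 0.43. The allyl carbons show C6-C4 with a bond order of 1.33 and C4-C3 with a bond order of 1.19. On the boron I find a charge of 0.50 e on B2 at the reactant end of the path and a charge of 0.50 e on B2 at the transition state. On its old partner I find a charge of -0.40 e on C6 at the reactant end of the path and a charge of -0.33 e on C6 at the transition state. Now the progress of each boron contact. B2-C3 has covered 51% of the way to its product bond order. B2-C6 has covered 56% of the way to its product bond order. The two forming and breaking bonds have made 54% of their change in bond order on average. On the position of the saddle point along the path, the blind forecast that the transition state would be central holds: this is a central transition state.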